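Look at the two bonds at stake in `C1CC1[C:1]1=[CH:4][CH:3]=[CH:9][C@@H:5]1[SiH3:6]>>C1CC1[C@:1]1([SiH3:6])[CH:5]=[CH:9][CH:3]=[CH:4]1`: Si6-C1 has to form and Si6-C5 has to break. What do you have on the left? You have a five-membered carbon ring, running C1, C4, C3, C9, C5 and back to C1, with double bonds drawn at C1-C4 and C3-C9. C5 is the one saturated ring atom: it holds a hydrogen and, through Si6, the silyl group. C1 holds the cyclopropyl group and bears no hydrogen, while C4, C3 and C9 hold one hydrogen each.

Where does the silicon go? C5 and C1 are directly bonded, so Si6 travels to the ring atom next door, the one with the cyclopropyl group on it. Now follow what this does to the carbons. C1 ends up with four single bonds: to Si6, to the cyclopropyl group, to C4 and to C5. It has no room left for a double bond, so C1-C4 drops to a single bond. C5 has parted with Si6 and needs a new bonding partner within the ring, so C5-C9 rises to a double bond. That takes C9 out of its old double bond: C3-C9 drops to a single bond, and C4-C3 rises to a double bond.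

What do you have on the right? You again have a five-membered ring with two double bonds, now at C5-C9 and C4-C3, and the saturated ring atom is now C1. Each double bond has stepped one position around the ring. The hydrogen on C5 stays on C5, and the cyclopropyl group stays on C1, with none of the bonds in its three-membered ring changing. So the count for this step is one bond formed, one bond broken and four bonds changing order, all in the same step. How high is the barrier for this step?

Each number in a solvent rests on single points at the gas-phase geometries, in electronic energy at B3LYP-D3(BJ)/def2-SVP, and is set against the gas phase; the barrier is counted from the minimum at the reactant end of the path; up to 0.5 kcal/mol counts as about the same. For this step the calculation finds a barrier of 14.3 kcal/mol in the gas phase. In kcal/mol, acetonitrile moves the barrier 0.0 in the conductor-like model and up 0.1 in SMD, toluene 0.0 and up 0.1: none by more than 0.5, so all four count as about the same as in the gas phase. By charge is meant the IAO charge. The labelled atoms are the ring carbons C1, C4, C3, C9 and C5 and the silicon Si6, and at them Si6-C1 forms, Si6-C5 breaks, C5-C9 and C4-C3 rise to double bonds, and C1-C4 and C3-C9 drop to single bonds. Signs aside, the labelled atoms bear about as much charge at the transition state as at the reactant end of the path: within 0.10 e. Of every 100 of the 8,461 steps computed alike whose labelled atoms bear about as much charge, signs aside, at the transition state, within 0.10 e, acetonitrile in the conductor-like model lowers the barrier in 54, leaves it about the same in 33 and raises it in 13: this step is one of the 33 with about the same barrier; in SMD acetonitrile leaves this step's barrier about the same.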